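How far, and which way, is the barrier of this step corrected, and what margin do I keep on a further step like it?

Let us begin with the drawing, `[H]/N=[CH:9]/[CH:6](NC)[CH2:2][O:5]C>>CN[CH:6]=[CH2:2].[H]/N=[CH:9]/[O:5]C`: C6 carries a methylamino group and one hydrogen, and its two carbon neighbours are C9 and C2. In this step, as in every member of its class, a carbon-oxygen bond forms, a carbon-carbon bond breaks, a carbon-oxygen bond breaks and a carbon-carbon single bond becomes a double bond; the members are steps that start from one molecule, all from two public data sets and recomputed here. The class takes in which changing bonds share an atom and leaves out all else in a structure; in size the members go up to 10 non-hydrogen atoms.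

Now take the reactant atom by atom, patiently. C9 bears one hydrogen and is the carbon of a carbon-nitrogen double bond, and the nitrogen of that double bond bears one hydrogen. C2 is a methylene carbon joined to O5, and O5 bears a methyl group, which makes O5 the oxygen of a methoxy group. The reactant is one open chain, and the step gives two molecules from it.

Here are the changes by label. O5-C2 breaks, which parts the methoxy group from C2. C9-C6 breaks, which cuts the chain between those two carbons. C9-O5 forms, and C6-C2 rises to a double bond. At the saddle point, C9, C6, C2 and O5 form a ring of four atoms.

In `[CH2:2]=[CH:6]NC`, the new double bond joins C6, now bearing the methylamino group and one hydrogen, to C2, now a methylene end. In `[H]/N=[CH:9]/[O:5]C`, C9 now bears the methoxy group.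

The two barriers are taken from the minimum at the reactant end of the path; one level serves throughout, B3LYP-D3(BJ)/def2-SVP, for geometries and harmonic frequencies too; free energies are for an ideal gas at 1 atm, 298.15 K; in this class one molecule passes through the saddle point. A Gibbs free energy of activation adds to the electronic barrier the changes in zero-point energy, thermal enthalpy and, times minus the temperature, entropy. In electronic energy the barrier is 77.2 kcal/mol, in free energy 74.4 kcal/mol: this step's correction comes to -2.8 kcal/mol. In the 325 steps counted for this class the median correction is -2.8 kcal/mol, four in five from -4.6 kcal/mol to -1.5 kcal/mol; this step's correction lies inside that range. Taking 2.8 kcal/mol off the electronic barrier of each of these steps gave the one in free energy to within 1.8 kcal/mol in at least four cases in five: the margin to keep. Here: 74.4 kcal/mol with the median correction, 74.4 kcal/mol by the calculation: 0.0 kcal/mol apart, inside the margin.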